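The reactant `CC1([CH3:9])C[NH:7][C:6]1=O` is a four-membered cyclic amide. Its carbonyl carbon C6 is bonded to the ring nitrogen N7 on one side and, on the other, to a quaternary ring carbon that carries two methyl groups. One of these methyl carbons is C9, and H9 is one of its hydrogens. N7 bears a hydrogen of its own and is linked through a ring methylene group to the same quaternary carbon. C9 and C6 are therefore both attached to that quaternary carbon and stand two bonds apart.

The product `C[C@]1(C[NH2:7])[CH2:9][C:6]1=O` shows what has to happen. The C9-H9 bond breaks and the N7-C6 bond breaks, which opens the amide ring. The N7-H9 bond forms, turning the ring nitrogen into the primary amine of an aminomethyl side chain. The C9-C6 bond forms, and with the quaternary carbon it closes a three-membered ketone ring. The second methyl group stays where it is, and the quaternary carbon now carries four different groups, so it is a stereocentre. With labels the step is written `CC1([CH3:9])C[NH:7][C:6]1=O>>C[C@@]1(C[NH2:7])[C:6](=O)[CH2:9]1`.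

At the saddle point the reacting atoms C9, H9, N7 and C6 form a ring of four atoms: the hydrogen passes from carbon to nitrogen while the carbonyl carbon exchanges nitrogen for carbon. The saddle point and the minima on both sides of it were optimised at B3LYP-D3(BJ)/def2-SVP in the gas phase; every other level is a single point on those structures.

Two questions are open. How high is the barrier of this exchange of four bonds? By how much does the answer differ from one level to the next? The convention comes first: barriers are counted from the minimum at the reactant end of the path; unless something else is named they are given in electronic energy, in the gas phase, at B3LYP-D3(BJ)/def2-SVP.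

For the barriers, keeping the structures of the saddle point and of the minima on both sides as B3LYP-D3(BJ)/def2-SVP gave them, the barrier in electronic energy above the minimum at the reactant end of the path in the gas phase is 89.8 kcal/mol at B3LYP-D3(BJ)/def2-SVP, 90.4 kcal/mol at B3LYP/def2-SVP, 89.3 kcal/mol at M06-2X/def2-TZVP and 87.9 kcal/mol at ωB97M-V/def2-TZVP.

How much does the opening of the amide ring and the closing of the ketone ring cost between the two minima? The geometry's own level yields a 38.9 kcal/mol reaction energy in electronic energy between the minima at the two ends of the path at B3LYP-D3(BJ)/def2-SVP in the gas phase. With the dispersion term left out, the result is a 38.5 kcal/mol reaction energy in electronic energy between the minima at the two ends of the path at B3LYP/def2-SVP//B3LYP-D3(BJ)/def2-SVP in the gas phase. The next single point gives a 35.1 kcal/mol reaction energy in electronic energy between the minima at the two ends of the path at M06-2X/def2-TZVP//B3LYP-D3(BJ)/def2-SVP in the gas phase. The remaining level returns a 37.1 kcal/mol reaction energy in electronic energy between the minima at the two ends of the path at ωB97M-V/def2-TZVP//B3LYP-D3(BJ)/def2-SVP in the gas phase.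

The shifts of the barrier against the geometry's own level come next, in the same order. As for the dispersion term, at B3LYP-D3(BJ)/def2-SVP, in electronic energy, the D3(BJ) dispersion term moves the barrier, counted from the minimum at the reactant end of the path, by 0.6 kcal/mol, which counts as about the same. Set against B3LYP-D3(BJ)/def2-SVP, M06-2X/def2-TZVP//B3LYP-D3(BJ)/def2-SVP moves the barrier, counted from the minimum at the reactant end of the path, by 0.5 kcal/mol, which counts as about the same, both in electronic energy in the gas phase. Set against B3LYP-D3(BJ)/def2-SVP, ωB97M-V/def2-TZVP//B3LYP-D3(BJ)/def2-SVP lowers the barrier, counted from the minimum at the reactant end of the path, by 1.9 kcal/mol, both in electronic energy in the gas phase.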